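A: The forecaster thought at once of a shift of the cyano group from oxygen to carbon. The reactant is `C/[CH:5]=[CH:1]/[O:7][C:4]#N` and the product is `C[C@H](C#N)C=O`.

B: Read the bonds off the drawing for me.

A: O7-C4 breaks and C5-C4 forms. C5-C1 drops to a single bond, and C1-O7 rises to a double bond. The reacting atoms C4, O7, C1 and C5 make a ring of four atoms at the transition state.

B: What did the forecaster make of that ring?

A: The forecaster reasoned that a four-membered arrangement would be costly. It reasoned, mistakenly, that the migrating group would get no orbital help in such a shift; the cyano group does have a π* orbital that can accept electrons from C5. The forecaster argued that the cyano fragment could take up negative charge, and it thought that this would ease the shift somewhat. The forecaster also expected a cost from lost conjugation between the oxygen and the double bond.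

B: And the look of the transition state?

A: The forecaster expected the product to lie well below the reactant, since a strong carbonyl group would replace weaker bonds. The forecaster judged that the transition state would be central. It pictured C4 partly bound to both O7 and C5, and it expected both partial bonds to be long and roughly balanced.

B: Then the geometry. What does the calculation give for the two bonds?

A: For reference, the calculation gives O7-C4 measuring 1.29 Å in the reactant as the data set optimised it, and C5-C4 measuring 1.46 Å in the product as the data set optimised it. The saddle point shows O7-C4 at 1.49 Å and C5-C4 at 1.85 Å at the transition state.

B: Lengths are one measure. Are there bond orders?

A: Yes, with this convention: the bond orders are of Wiberg's kind, in the IAO basis and the charges are IAO charges, at B3LYP-D3(BJ)/def2-SVP on the data set's geometries. The calculation gives a bond order of 0.78 for O7-C4 at the transition state and a bond order of 0.49 for C5-C4. The two other bonds of the ring show a bond order of 1.36 for C5-C1 and a bond order of 1.33 for C1-O7.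

B: How far has each of the two come?

A: On each bond's share: O7-C4 has made 33% of its change in bond order, and C5-C4 has made 48% of its change in bond order. As a mean, on average the two forming and breaking bonds stand at 41% of their change in bond order.

B: Does C4 carry charge at the saddle point?

A: In the reactant the calculation gives 0.31 e on C4 in the reactant as the data set optimised it and -0.25 e on O7. At the saddle point it gives 0.21 e on C4 at the transition state and -0.25 e on O7.

B: Now the energies. Under which convention?

A: For all that comes now, the level is ωB97X-D3/def2-TZVP in the gas phase and the energies are given in electronic energy, unless something else is named; a barrier is counted from the reactant as the data set optimised it. The saddle point and the energies at ωB97X-D3/def2-TZVP come from the data set of Grambow, Pattanaik and Green, which checked that the motion of the imaginary mode fits the bonds that change and reports no path followed down from the saddle point; ours, on the data set's geometries, are the bond orders, the charges and any energy named at B3LYP-D3(BJ)/def2-SVP. The data set lists this step in the opposite direction: the side told here as the reactant is the one that it lists as the product, and the barrier told here is counted from the data set's own energies of the saddle point and of that side.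

B: How high is the barrier?

A: The calculation gives a barrier in electronic energy at ωB97X-D3/def2-TZVP in the gas phase (above the reactant as the data set optimised it) that comes to 63.9 kcal/mol. Our own single point gives a barrier in electronic energy at B3LYP-D3(BJ)/def2-SVP//ωB97X-D3/def2-TZVP in the gas phase (above the reactant as the data set optimised it) that comes to 63.1 kcal/mol.

B: And the balance between the two sides?

A: The calculation gives a -24.5 kcal/mol reaction energy in electronic energy at ωB97X-D3/def2-TZVP in the gas phase (between the two sides as the data set optimised them). For the way back it gives an 88.4 kcal/mol reverse barrier in electronic energy at ωB97X-D3/def2-TZVP in the gas phase (above the product as the data set optimised it).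

B: Take the forecast item by item, then. The barrier?

A: On the barrier: the blind forecast of 42.0 kcal/mol for the barrier in electronic energy at ωB97X-D3/def2-TZVP in the gas phase (above the reactant as the data set optimised it) lies 21.9 kcal/mol under the calculated value.

B: The breaking bond?

A: On O7-C4: the blind forecast of 1.90 Å for O7-C4 at the transition state is 0.41 Å longer than the calculated value.

B: The forming bond?

A: On C5-C4: the forecast of 2.15 Å for C5-C4 is 0.30 Å longer than the calculated value.

B: And the position of the transition state?

A: On that point: the blind forecast that the transition state would be central holds: this is a central transition state.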